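`C[C@@H:2]1[CH:9]=[C:6](F)[CH2:4][C:5](=O)[O:3]1`

A methyl group and a hydrogen sit on C2, the stereogenic carbon of `C[C@@H:2]1[CH:9]=[C:6](F)[CH2:4][C:5](=O)[O:3]1`, and this carbon is joined to the ring oxygen O3 on one side and to the alkene carbon C9 on the other. C9 carries one hydrogen. A fluorine sits on C6, the second alkene carbon. Next to C6 stands the methylene carbon C4, which links C6 to the carbonyl carbon C5. C5 bears the carbonyl oxygen outside the ring and is joined to O3 inside it. The molecule is a six-membered ring that holds one carbon-carbon double bond and one ester group.

The whole change is written `C[C@@H:2]1[CH:9]=[C:6](F)[CH2:4][C:5](=O)[O:3]1>>C/[CH:2]=[CH:9]\[C:6](F)=[CH2:4].O=[C:5]=[O:3]`. The ring opens at two places and falls into two molecules: C4-C5 breaks and C2-O3 breaks. No atoms that were apart in the reactant become bonded. Within the carbon chain C2, C9, C6, C4, C4-C6 rises to a double bond, C9-C2 rises to a double bond, and C6-C9 drops to a single bond. On the other fragment, O3-C5 rises to a double bond, and C5 departs with its two oxygens as carbon dioxide, `O=C=O`.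

The four-carbon chain remains as the diene `C/[CH:2]=[CH:9]\[C:6](F)=[CH2:4]`. The methyl group stays on C2, which is now an alkene carbon and no longer a stereogenic centre. The fluorine stays on C6, an inner carbon of the diene, and C4 becomes the methylene end beside it. As drawn, the methyl group and C6 stand on the same side of the double bond between C9 and C2.

For this reaction's class there is a card, counted over 55 reactions that we computed ourselves; as drawn, each is a retro-hetero-Diels-Alder loss of carbon dioxide from a 3,6-dihydro-2-pyranone to a diene, and each has a path that joins its two ends; all of them are computed here along the path that forms the new stereogenic double bond in the (Z) form, and start from a 3,6-dihydro-2-pyranone with groups at position 6 and on the double bond. A barrier counts from the minimum at the reactant end of the path; all energies are electronic, at ωB97M-V/def2-TZVP//B3LYP-D3(BJ)/def2-SVP in the gas phase. The card's barriers have a median of 46.4 kcal/mol; eight of ten lie between 42.1 kcal/mol and 50.2 kcal/mol. With each member left out in turn, the median of the others misses its barrier by 2.9 kcal/mol on the mean and comes within two kcal/mol for 31% of them. Left out in its turn, this reaction is given 46.5 kcal/mol. The barrier from the calculation itself is 45.6 kcal/mol. Against the card's middle eight tenths this barrier lies inside the span. At 0.9 kcal/mol too high, the estimate's miss is smaller than the card's mean error of 2.9 kcal/mol. At the saddle point, for C4-C5 eight of ten of the card's reactions have 1.72 Å to 1.79 Å, the card estimates 1.76 Å, and the calculation gives 1.76 Å; for C2-O3 eight of ten of the card's reactions have 2.19 Å to 2.29 Å, the card estimates 2.25 Å, and the calculation gives 2.24 Å. As judged by how far its bonds have changed, the saddle point is central.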